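Which bonds change in `COC(=O)C[N+:6](=[CH2:2])[O-:3].C/[CH:8]=[CH:5]/C=O>>COC(=O)C[N:6]1[CH2:2][C@@H:5](C=O)[C@H:8](C)[O:3]1`, and how high is the barrier of this step?

In `[CH2:2]=[N+:6]([O-:3])CC(=O)OC`, N6 carries a positive formal charge and has three neighbours: C2, a methylene end joined to it by a double bond; O3, joined to it by a single bond and carrying a negative formal charge; and a methylene group that carries a methyl ester. The ester group therefore stands one methylene away from N6. In `C/[CH:8]=[CH:5]/C=O`, the double bond runs between C5 and C8. C5 bears one hydrogen and a formyl group, whose carbonyl is joined directly to the double bond, and C8 bears one hydrogen and a methyl group. The formyl and methyl groups are drawn trans across the double bond.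

The step drawn here, read from left to right, is a 1,3-dipolar cycloaddition of a nitrone to an alkene.

Two new bonds form. C2-C5 forms between the methylene end of the nitrone and the alkene carbon that bears the formyl group, and O3-C8 forms between the nitrone oxygen and the alkene carbon that bears the methyl group. C2-N6 drops to a single bond, and C5-C8 drops to a single bond. The ester, formyl and methyl groups pass through the step as they are drawn in the reactants. What is new in `COC(=O)C[N:6]1[CH2:2][C@@H:5](C=O)[C@H:8](C)[O:3]1` is a five-membered ring of N6, C2, C5, C8 and O3, with no formal charge left on N6 or O3. C5 is now a stereocentre bearing the formyl group and one hydrogen, and C8 is a stereocentre bearing the methyl group and one hydrogen.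

Electronic energies in the gas phase, barriers from the complex of the two partners; both levels on geometries from B3LYP-D3(BJ)/def2-SVP. The transition state computed for this step is the endo one. The two molecules first bind to a complex that lies 6.7 kcal/mol below them at M06-2X/def2-TZVP; from the separated molecules the saddle point stands at 7.8 kcal/mol: the barriers here count from the complex, where the climb starts.

This step's barrier is 14.5 kcal/mol at M06-2X/def2-TZVP and 14.4 kcal/mol at ωB97M-V/def2-TZVP: it moves by -0.1 kcal/mol. Over 386 steps of the class, computed alike, that change has a median of -0.7 kcal/mol; its middle eight tenths run from -1.1 kcal/mol to -0.1 kcal/mol: this step lies at the upper edge of that span. The barrier at M06-2X/def2-TZVP with the class's median added came within 0.6 kcal/mol of the barrier at ωB97M-V/def2-TZVP in eight of ten or more of these steps: allow for as much on a next step of the class. For this step too the sum came within the allowance: 13.8 kcal/mol, 0.6 kcal/mol from its barrier at ωB97M-V/def2-TZVP; with nothing added the two barriers lie 0.1 kcal/mol apart; this step is itself among the 386 steps counted.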